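Question: for the transfer of two hydrogens from `CO` to `[H]/N=C(\C)N(C)C`, what does a forecast from the structures alone say about the saddle point and the barrier, and what does the calculation give?

The forecaster could see the two reactants, the two products `C=O` and `CC(N)N(C)C`, and the list of bonds that change. It could not see any energy, any length or any bond order. The labelled reaction is `[OH:1][CH3:7].[H]/[N:8]=[C:4](\C)N(C)C>>[O:1]=[CH2:7].CN(C)[CH:4](C)[NH2:8]`. Read off the drawing, C4-H7 forms and N8-H1 forms, while C7-H7 breaks and O1-H1 breaks. C7-O1 rises to a double bond in the one product, and C4-N8 drops to a single bond in the other. The reacting atoms O1, H1, N8, C4, H7 and C7 make up a ring of six atoms at the transition state. C4 carries a methyl group and a dimethylamino group on both sides of the equation.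

The forecaster reasoned that the dimethylamino group feeds electron density toward C4 and that C4 should therefore accept a hydride poorly. It thought that the methyl group on C4 would add to the difficulty of the attack. The forecaster judged the alcohol to be a weak hydride donor, since C7 has no alkyl group that could support positive character there. From these points a high barrier was expected. The forecaster assumed that the bonds made would not repay the bonds given up, so that the products should lie above the reactants and the transition state should be late. For the geometry, the forecaster pictured the new bond to nitrogen as nearly made, and it expected the new bond to carbon to be still stretched.

The energies are electronic energies at B3LYP-D3/TZVP in the gas phase, each side as the set optimised it, each molecule on its own: the energies and the saddle point come from the RGD1 data set, which assigned the saddle point to this reaction with a trained classifier and reports no path followed from it at a DFT level. Ours are the bond orders (Wiberg, IAO basis) and the IAO charges, at B3LYP-D3(BJ)/def2-SVP on the set's geometries.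

The answer begins with the geometry of the six-atom ring. On the carbon side the optimised structure has C4-H7 measuring 1.48 Å at the transition state. On that length: the forecast of 1.40 Å for C4-H7 is 0.08 Å shorter than the calculated value and counts as a hit. The hydrogen in question, H7, sits between two carbons, and the bond that it gives up appears as C7-H7 measuring 1.31 Å. On the other side of the ring stands H1, between oxygen and nitrogen, and there the saddle point shows N8-H1 measuring 1.06 Å. The forecast of 1.20 Å for N8-H1 is 0.14 Å longer than the calculated value and counts as a hit. The partner bond of H1 is found as O1-H1 measuring 1.65 Å.

The bond orders describe the same picture in another measure. For the two forming bonds, the bond order of C4-H7 at the transition state, 0.36, is smaller than that of N8-H1, 0.76. For the two breaking bonds, the bond order of C7-H7 at the transition state, 0.54, is larger than that of O1-H1, 0.15. The two bonds that only change their order come out with a bond order of 1.40 for C7-O1 at the transition state and a bond order of 1.23 for C4-N8.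

How far has each bond come? For H7: C4-H7 has made 40% of its change in bond order, and C7-H7 has made 43% of its change in bond order. For H1: N8-H1 has made 82% of its change in bond order, and O1-H1 has made 83% of its change in bond order. Over the whole set, the four forming and breaking bonds have made 62% of their change in bond order on average. As to the position of the saddle point between the two sides: the blind forecast that the transition state would be late holds: the saddle point is late.

The energies come next. The balance between the two sides is a reaction energy that comes to 10.1 kcal/mol. For the back reaction there is a reverse barrier above the separate products that comes to 17.4 kcal/mol. In the forward direction the calculation gives a barrier above the separate reactants that comes to 27.6 kcal/mol. Set against this number, the blind forecast of 42.0 kcal/mol for the barrier lies 14.4 kcal/mol over the calculated value.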